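`C[C:10]#[N+:5][N-:6][C:7](c1ccccc1Cl)=[C:8](C)[CH3:4]`

Take the two bonds that have to change in this reaction, H4-C10, which has to be made, and H4-C4, which has to be broken, and find them in the drawing: `C[C:10]#[N+:5][N-:6][C:7](c1ccccc1Cl)=[C:8](C)[CH3:4]>>C/[CH:10]=[N:5]/[N:6]=[C:7](/c1ccccc1Cl)[C:8](C)=[CH2:4]`. As drawn, from left to right, this step is a [1,6] shift of hydrogen from a methyl group, cis to the dipole on the far carbon of the vinyl group, to the nitrile carbon of an N-vinyl nitrile imine, giving an azine. This shift is one of two rival steps of this nitrile imine, and this calculation does not show it to beat the other, ring closure to a 4H-pyrazole.

Now read the structures with me. What do you see on the left? C4 is a methyl carbon on C8, and it carries H4. C8 holds a second methyl group and is double-bonded to C7. C7 carries the chlorinated benzene ring and is bonded to N6, the atom with the formal negative charge. N6 is joined to N5, which holds the formal positive charge and is triple-bonded to C10, and C10 bears the other methyl group. Count the atoms along the chain, C4, C8, C7, N6, N5, C10, and you have six. What about the right side? The former H4 now sits on C10, and C4 is a methylene end. C4-C8 rises to a double bond, C8-C7 drops to a single bond, and C7-N6 rises to a double bond. N5-C10 is drawn double there.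

One convention for all the numbers now: unless the sentence names something else, read every energy as electronic energy at B3LYP-D3(BJ)/def2-SVP in the gas phase and every barrier as measured from the minimum at the reactant end of the path. By bond order is meant the Wiberg bond order in the IAO basis, by charge the IAO charge.

Keep your eye on H4 and on the two carbons C4 and C10. 26% into the stretch of the path in which the bonds change, the electronic energy at B3LYP-D3(BJ)/def2-SVP in the gas phase stands at 12.8 kcal/mol above the minimum at the reactant end of the path; H4-C10 is 1.75 Å long (bond order 0.12), H4-C4 is 1.13 Å long (0.82).

Where does the transition state lie? 52% of the stretch of the path in which the bonds change lies before the transition state.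

How long are H4-C10 and H4-C4 at that place? 52% into the stretch of the path in which the bonds change, the electronic energy at B3LYP-D3(BJ)/def2-SVP in the gas phase stands at 18.3 kcal/mol above the minimum at the reactant end of the path; H4-C10 is 1.40 Å long (bond order 0.41), H4-C4 is 1.32 Å long (0.52).

How high is the climb to that saddle point? The climb comes out in the calculation as a barrier of 18.3 kcal/mol in electronic energy above the minimum at the reactant end of the path at B3LYP-D3(BJ)/def2-SVP in the gas phase, set beside a barrier of 21.9 kcal/mol in electronic energy above the minimum at the reactant end of the path at ωB97M-V/def2-TZVP//B3LYP-D3(BJ)/def2-SVP in the gas phase.

Is this transition state early or late? Early or late is judged here by the bond orders: on average the two forming and breaking bonds have come 45% of their way at the transition state (early under 40%, late over 60%), which makes it central; the place on the way, in per cent of the stretch, is a second measure. Along the path the bonds change in one stage.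

Then look again at H4, C10 and C4 on the far side of the saddle point. 94% into the stretch of the path in which the bonds change, the electronic energy at B3LYP-D3(BJ)/def2-SVP in the gas phase stands at 2.8 kcal/mol above the minimum at the reactant end of the path; H4-C10 is 1.10 Å long (bond order 0.86), H4-C4 is 1.96 Å long (0.05). The point at 94% of that stretch is not the path's end: its energy stands 25.9 kcal/mol above the minimum at the product end of the path. The calculation gives a -23.1 kcal/mol reaction energy in electronic energy between the minima at the two ends of the path at B3LYP-D3(BJ)/def2-SVP in the gas phase.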